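How far along its path does the saddle point lie when `C1COC([C@@H:7]2[N:8]=[CH:9][CH2:2]2)O1>>C1COC(/[CH:7]=[N:8]\[CH:9]=[CH2:2])O1` runs from left to right?

Begin with the bonds that have to be made and broken: C2-C7 breaks, C2-C9 rises to a double bond, N8-C7 rises to a double bond, and C9-N8 drops to a single bond. Nothing in that list joins two atoms that were apart on the left. The step drawn here, read from left to right, is a four-electron ring opening of a 1-azetine.

Let us take the left side slowly. The reactant is a four-membered ring of three carbons and one nitrogen, with one carbon-nitrogen double bond in it. Walk round that ring by label: C7 is joined to N8, N8 to C9 by the double bond, C9 to C2, and C2 back to C7. Now look at what each of these atoms carries. C2 is a methylene carbon with two hydrogens and nothing else. C9 carries one hydrogen. N8 carries neither a hydrogen nor a group. C7 carries one hydrogen and the one substituent of the molecule, and it is drawn as a stereocentre.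

That substituent is a saturated five-membered ring of three carbons and two oxygens, a cyclic acetal. It is attached through the carbon that lies between its two oxygen atoms. So the acetal carbon sits directly on C7, at one end of the bond that breaks, and it is also the neighbour of a neighbour of N8. The other end of that bond, C2, bears no group at all.

Now the right side. The four-membered ring has opened, and the same four atoms form an open chain that runs from C7 through N8 and C9 to C2. Its two double bonds are N8-C7 and C2-C9, and the single bond C9-N8 joins them. C2 is now the methylene end of the chain. C7 still holds the acetal ring, which is the same on both sides of the arrow, and C7 is not a stereocentre on this side. C2, C7 and C9 carry the same hydrogens on both sides as well. The bond to watch along the path is C2-C7, the one bond that breaks.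

At B3LYP-D3(BJ)/def2-SVP in the gas phase: electronic energies, counted from the minimum at the reactant end of the path; a bond's progress is the share made of its change in Wiberg bond order between the path's two ends. The step has a barrier of 34.1 kcal/mol and a reaction energy of -5.6 kcal/mol. At the saddle point C2-C7 measures 2.12 Å (bond order 0.55). 47%: so far the breaking bond has come at the saddle point; over 284 steps of the class, computed alike, the median is 46%, and the middle eight tenths run from 44% to 50%: this step lies inside that span. Of these steps the half with a reaction energy of -6.2 kcal/mol or under has its saddle points at a median of 45%, the other half at 47%: in this class the bonds have come less far at the saddle points of the more downhill steps; this step is of the less downhill half. Over 87 classes computed alike the classes' saddle points lie at a median of 27% in the most downhill third of the classes, by their median reaction energies (-107.9 kcal/mol to -31.5 kcal/mol), of 39% in the middle third and of 51% in the third at the uphill end (-9.5 kcal/mol to +39.7 kcal/mol); this step's class, at -6.2 kcal/mol, stands in the last third; for related steps textbooks know this direction, the more downhill the earlier the saddle point, as the Hammond postulate. Eight of ten or more of the steps of this step's class keep within 4 points of its median; allow for as much on a next step of the class; less far the more downhill that next step is.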